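Read from the structures, `[OH+]=C([C:1](Cl)=[CH2:2])/[CH:6]=[CH:4]/Cl>>OC1=[CH:6][C@@H:4](Cl)[CH2:2][C+:1]1Cl` places a chlorine atom on each of two reacting carbons: C1 carries one beside its double bond to the methylene end C2, and C4 carries the other, together with one hydrogen, at the outer end of the second arm. As drawn, from left to right, this step is a Nazarov cyclisation. The reactant is a ketone protonated on its oxygen, and the formal positive charge of the drawn structure stands on that oxygen. The carbonyl carbon is unlabelled and sits between two alkenyl arms, each joined to it by a single bond. One arm runs from the carbonyl carbon to C1 and on to C2, where two hydrogens complete a terminal methylene group. The other arm runs from the carbonyl carbon to C6 and on to C4, and C6 bears one hydrogen. Read in sequence, C2, C1, the carbonyl carbon, C6 and C4 make a chain of five carbons. The reaction joins the two ends of that chain: the C2-C4 bond forms. The C2-C1 double bond drops to a single bond, and the C6-C4 double bond drops to a single bond. The product holds a ring of five carbon atoms. Its oxygen is now a neutral hydroxyl group, on a ring carbon with a double bond to C6. The formal positive charge stands on C1, which keeps its chlorine, and C4, bearing chlorine and hydrogen, is a stereocentre as drawn. Both barriers are electronic energies in the gas phase, counted from the reactant at its lowest located minimum, on geometries from B3LYP-D3(BJ)/def2-SVP. -0.8 kcal/mol: by so much this step's barrier moves from B3LYP-D3(BJ)/def2-SVP, 21.8 kcal/mol, to B3LYP-D3(BJ)/def2-TZVP, 21.0 kcal/mol. Eight of ten of the 130 steps of its class computed alike show a move between -1.5 kcal/mol and +0.2 kcal/mol, with a median of -0.4 kcal/mol: this step lies inside that span. A small median move, -0.4 kcal/mol: what counts on a next step of this class computed alike is the allowance, 1.1 kcal/mol around the barrier at B3LYP-D3(BJ)/def2-SVP with the median added: it held in eight of ten or more of these steps. This step's own sum, 21.4 kcal/mol, misses its barrier at B3LYP-D3(BJ)/def2-TZVP by 0.4 kcal/mol: within the allowance; with nothing added the two barriers lie 0.8 kcal/mol apart; this step is one of the 130 steps counted.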